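`CC(C)C[N:6]([CH:7]=[O:9])[Si:4](C)(C)C`

The question is what number "the barrier" of the step drawn below stands for, given that one saddle point can be quoted in several ways.

The nitrogen N6 carries three groups: an isobutyl group, a trimethylsilyl group attached through Si4, and a formyl group attached through C7, whose oxygen is O9. The reaction as drawn is `CC(C)C[N:6]([CH:7]=[O:9])[Si:4](C)(C)C>>CC(C)C/[N:6]=[CH:7]/[O:9][Si:4](C)(C)C`. On the right-hand side, Si4 is bonded to O9, while N6 keeps the isobutyl group and C7, and C7 keeps its hydrogen. The step drawn here, read from left to right, is a 1,3-shift of a silyl group from nitrogen to oxygen. Si4-O9 forms and Si4-N6 breaks in the same step. N6-C7 rises to a double bond, and C7-O9 drops to a single bond. How high is the saddle point between these two structures? How does that height depend on the kind of energy quoted, and on the minimum it is counted from?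

For the height of the barrier, unless something else is named, an energy here is an electronic energy at ωB97M-V/def2-TZVP on geometries from B3LYP-D3(BJ)/def2-SVP in the gas phase, and a barrier is counted from the reactant at its lowest located minimum. The calculation gives the step a barrier of 19.3 kcal/mol in electronic energy above the reactant at its lowest located minimum at ωB97M-V/def2-TZVP//B3LYP-D3(BJ)/def2-SVP in the gas phase.

The other kinds of energy now come in turn, all for the same saddle point. Next on the ladder comes a barrier of 18.8 kcal/mol in electronic energy with zero-point energy above the reactant at its lowest located minimum at ωB97M-V/def2-TZVP//B3LYP-D3(BJ)/def2-SVP in the gas phase. The following rung is a barrier of 18.4 kcal/mol in enthalpy above the reactant at its lowest located minimum at ωB97M-V/def2-TZVP//B3LYP-D3(BJ)/def2-SVP in the gas phase.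

The quantity that enters the rate of a step is the difference between the transition state and the reactant at a given temperature and standard state. For this step, the computed value is a barrier of 18.9 kcal/mol in free energy (harmonic, 1 atm) above the reactant at its lowest located minimum at ωB97M-V/def2-TZVP//B3LYP-D3(BJ)/def2-SVP in the gas phase. The treatment of the low modes is the next thing to change, and with it the step shows a barrier of 19.1 kcal/mol in free energy (low modes after Grimme, 1 atm) above the reactant at its lowest located minimum at ωB97M-V/def2-TZVP//B3LYP-D3(BJ)/def2-SVP in the gas phase. The standard state remains. With the harmonic treatment, the step then stands at a barrier of 18.9 kcal/mol in free energy (harmonic, 1 M) above the reactant at its lowest located minimum at ωB97M-V/def2-TZVP//B3LYP-D3(BJ)/def2-SVP in the gas phase. With the low modes treated as before, the value is a barrier of 19.1 kcal/mol in free energy (low modes after Grimme, 1 M) above the reactant at its lowest located minimum at ωB97M-V/def2-TZVP//B3LYP-D3(BJ)/def2-SVP in the gas phase.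

From where is the barrier counted? The figures so far all start from the reactant at its lowest located minimum. The path itself begins at a minimum of its own, the one at its reactant end. Counted from there, the step has a barrier of 19.4 kcal/mol in electronic energy above the minimum at the reactant end of the path at ωB97M-V/def2-TZVP//B3LYP-D3(BJ)/def2-SVP in the gas phase.

Where does the step lead? The path ends with a 4.6 kcal/mol reaction energy in electronic energy between the minima at the two ends of the path at B3LYP-D3(BJ)/def2-SVP in the gas phase. The step shows a 2.2 kcal/mol reaction energy in electronic energy between the minima at the two ends of the path at ωB97M-V/def2-TZVP//B3LYP-D3(BJ)/def2-SVP in the gas phase.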